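Which bonds have to be made and broken in `C1C[N+:3]([O-:5])=[CH:1]C1.C[N:7]=[CH2:2]>>C[N:7]1[C@@H:1]2CCC[N:3]2[O:5][CH2:2]1`, and what do two kinds of calculation give for its barrier?

As drawn, from left to right, this step is a 1,3-dipolar cycloaddition of a nitrone to an imine.

Two bonds have to be made: C1-N7 and O5-C2. As drawn, none has to be broken outright. C1-N3 drops to a single bond, and N7-C2 drops to a single bond as well. O5-N3 is drawn as a single bond on both sides of the arrow.

Now look at what carries these atoms. The nitrone `[O-:5][N+:3]1=[CH:1]CCC1` is a ring of five atoms: N3, C1 and three methylene carbons. N3 holds the formal positive charge. O5, its one neighbour outside the ring, holds the formal negative charge. C1 bears one hydrogen and is also bonded to a methylene carbon of the ring. The imine `[CH2:2]=[N:7]C` is an open chain. C2 is a methylene end with two hydrogens, and N7 bears a methyl group.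

So the two molecules meet end to end: the carbon end of the nitrone takes the nitrogen of the imine, and the oxygen end of the nitrone takes the carbon of the imine. At the saddle point the reacting atoms C1, N3, O5, C2 and N7 form a ring of five atoms, and the transition state is endo.

The product `C[N:7]1[CH2:2][O:5][N:3]2CCC[C@@H:1]12` has a new five-membered ring, which shares the C1-N3 bond with the ring of the nitrone. C1 is now a stereocentre bearing N7, and both formal charges are gone.

On geometries from B3LYP-D3(BJ)/def2-SVP throughout: electronic energies in the gas phase, with barriers from the separated molecules. At M06-2X/def2-TZVP this step's barrier is 10.1 kcal/mol, at ωB97M-V/def2-TZVP 9.5 kcal/mol: a move by -0.6 kcal/mol. That move has a median of -0.7 kcal/mol in its class (56 steps computed alike) and runs from -1.1 kcal/mol to -0.2 kcal/mol in eight of ten: this step lies inside that span. Add the class's median to a barrier at M06-2X/def2-TZVP: in eight of ten or more of these steps the sum lay within 0.5 kcal/mol of the barrier at ωB97M-V/def2-TZVP; on a next step of the class allow for as much. For this step the sum is 9.4 kcal/mol and the barrier at ωB97M-V/def2-TZVP 9.5 kcal/mol: 0.1 kcal/mol apart, within the allowance; without the median added the miss is 0.6 kcal/mol; this step is one of the 56 steps counted.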